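What could the forecaster see, and what was hidden from it? It saw two drawn molecules, a drawn product, the list of bonds that change, the level and the medium. It saw no energy, no distance and no bond order. The whole reaction is `N#C[C:9]#[N+:8][O-:3].CC[C:6](C=O)=[CH2:7]>>CC[C@:6]1(C=O)[O:3][N:8]=[C:9](C#N)[CH2:7]1`. Partner A is `N#C[C:9]#[N+:8][O-:3]`, which bears O3, N8 and C9, and partner B is `[CH2:7]=[C:6](C=O)CC`, which bears C6 and C7. In the product the atoms O3, N8, C9, C7 and C6 are joined into a ring of five atoms, so C9-C7 forms and O3-C6 forms. C7 is a methylene end. C6 bears the ethyl group and the aldehyde group. C9 bears the cyano group.

How did the forecast get from there to its guesses? The forecaster reasoned that the carbon end of the dipole would be the softer and the more eager to bond, and that it would go for the exposed methylene end. It thought that the oxygen end would be harder and would close reluctantly onto the fully substituted carbon. The carbon-carbon distance at the saddle point was therefore expected to be the shorter of the two. On the height of the climb, the forecaster argued that the cyano group and the aldehyde group would both pull electrons away, and that the orbital match should then be less than ideal. It reasoned also that such dipoles should react readily, and that the open methylene end should help. The forecaster concluded that the barrier would be neither very low nor very high when counted from a weakly bound complex. With both new bonds expected to be still long, and both partners expected to be bent only a little, the forecaster pictured a saddle point that would look like the reactants.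

What has to be known first? The geometry of the saddle point, and whether it is a genuine one. The optimised structure, with the aldehyde group s-cis to the reacting double bond and the reacting atoms in a ring of five, carries a single imaginary frequency of 384i cm-1. How long is the carbon-carbon contact there? The optimisation leaves C9-C7 at 2.21 Å at the transition state, to be set against C9-C7 at 1.51 Å at the product end of the path. On that distance, the blind forecast of 2.15 Å for C9-C7 at the transition state came out 0.06 Å too short, which counts as a hit. And the oxygen end? Here the structure has O3-C6 at 2.50 Å, and the path closes with O3-C6 at 1.47 Å at the product end of the path. The blind forecast of 2.45 Å for O3-C6 at the transition state came out 0.05 Å too short, which counts as a hit.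

Distances alone do not tell how much bonding is present, and a measure has to be fixed: bond orders are Wiberg bond orders in the IAO basis and charges are IAO charges, at B3LYP-D3(BJ)/def2-SVP. By that measure C9-C7 has made 28% of its change in bond order at the transition state, and O3-C6 has made 16% of its change in bond order. What of the multiple bonds inside the two molecules? The saddle point shows a bond order of 1.60 for C7-C6 and a bond order of 2.00 for C9-N8. What does the whole come to? In the calculation, on average the two forming bonds stand at 22% of their change in bond order. Regarding the look of the saddle point, the blind forecast that the transition state would be early holds: this is an early transition state.

Does charge pass between the molecules on the way up? The answer of the calculation is that partner A has taken up 0.05 e of charge at the transition state. Which orbital pairing lies closer can also be asked, and the gap from the HOMO of partner A to the LUMO of partner B at B3LYP-D3(BJ)/def2-SVP, 6.5 eV, is larger than the gap from the HOMO of partner B to the LUMO of partner A at B3LYP-D3(BJ)/def2-SVP, 4.8 eV.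

Now the energies, and a convention is needed before any of them: energies are given in free energy (low modes after Grimme, 1 M) at ωB97M-V/def2-TZVP//B3LYP-D3(BJ)/def2-SVP in the gas phase, unless something else is named, and a barrier is counted from the complex of the two partners. What does it cost to bend each molecule into its shape at the saddle point? In the analysis by fragments, the electronic distortion energy of partner A at B3LYP-D3(BJ)/def2-SVP in the gas phase, 16.2 kcal/mol, is larger than that of partner B, 6.1 kcal/mol. What comes back when the two bent molecules meet? The same analysis has an electronic interaction energy of -13.5 kcal/mol between the two distorted partners at the transition state at B3LYP-D3(BJ)/def2-SVP in the gas phase. How much depends on the functional? One of the other functionals yields a barrier in free energy (low modes after Grimme, 1 M) above the complex of the two partners at M06-2X/6-311+G(d,p)//B3LYP-D3(BJ)/def2-SVP in the gas phase that comes to 16.8 kcal/mol, and the level of the geometry itself yields a barrier in free energy (low modes after Grimme, 1 M) above the complex of the two partners at B3LYP-D3(BJ)/def2-SVP in the gas phase that comes to 12.4 kcal/mol. What lies on the far side is a reaction energy in free energy (low modes after Grimme, 1 M) between the minima at the two ends of the path at ωB97M-V/def2-TZVP//B3LYP-D3(BJ)/def2-SVP in the gas phase that comes to -44.2 kcal/mol. The climb that remains to be named is a barrier in free energy (low modes after Grimme, 1 M) above the complex of the two partners at ωB97M-V/def2-TZVP//B3LYP-D3(BJ)/def2-SVP in the gas phase that comes to 15.1 kcal/mol. Against this number, the blind forecast of 19.0 kcal/mol for the barrier in free energy (low modes after Grimme, 1 M) above the complex of the two partners at ωB97M-V/def2-TZVP//B3LYP-D3(BJ)/def2-SVP in the gas phase came out 3.9 kcal/mol too high.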